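The forecaster could see structures and no number of the calculation: no energy, no length, no charge. What lay before it was the reaction as drawn, `C[C:5](N)=[O:4].C=[CH:8][CH:9](C)[NH2:3]>>[H]/[N:3]=[CH:9]/C.C=[CH:8][C:5](C)(N)[OH:4]`, with the bonds that change marked on it.

What do the drawn structures demand? Partner A is `C=[CH:8][CH:9](C)[NH2:3]`, which bears H3, N3, C8 and C9, and partner B is `C[C:5](N)=[O:4]`, which bears O4 and C5. C8 leaves C9 and joins C5, while H3 leaves N3 and joins O4. Read off the two sides, C8-C5 and H3-O4 form, and C9-C8 and N3-H3 break. C9-N3 rises to a double bond and C5-O4 drops to a single bond. The reacting atoms H3, N3, C9, C8, C5 and O4 make up a ring of six atoms at the transition state.

What should such a step cost? The forecaster reasoned that the amino group on C5 would deactivate the carbonyl as an electrophile. It expected C5 to resist the incoming C8. The forecaster thought that the amide conjugation would be destroyed in the product. It expected the vinyl group to move as a carbon nucleophile from a carbon that would be only weakly acidic. It assumed that N3-H3 would be strong and only weakly polarised toward O4. The forecaster concluded that these obstacles would set the height of the barrier.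

And where on the path should the transition state lie? The forecaster expected the reaction to be endothermic, since a strong carbonyl double bond and amide conjugation would be traded for a weaker imine double bond and an ordinary carbon-oxygen single bond. It reasoned that an endothermic concerted step would place the transition state late, with bond breaking advanced. It expected C8-C5 to be short for a forming carbon-carbon bond. It also expected N3-H3 to be noticeably stretched, with H3 near the middle of the gap between N3 and O4.

What does the saddle point look like? The calculation finds a saddle point with a single imaginary frequency of 815i cm-1. Of the stretching of the four forming and breaking bonds in the imaginary mode, H3-O4 makes up 54%, and of the stretching of the four forming and breaking bonds in the imaginary mode, N3-H3 makes up 26%.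

How far apart do C8 and C5 stand there? The path ends with C8-C5 measuring 1.52 Å at the product end of the path, and the optimised structure at the saddle point has C8-C5 measuring 1.98 Å at the transition state. The forecast of 2.10 Å for C8-C5 came out 0.12 Å too long, which counts as a hit.

And the hydrogen in transit? The path begins with N3-H3 measuring 1.02 Å at the reactant end of the path, and the saddle point has N3-H3 measuring 1.14 Å at the transition state. The forecast of 1.30 Å for N3-H3 came out 0.16 Å too long. Across the gap stands H3-O4 measuring 1.38 Å, and the path ends with H3-O4 measuring 0.99 Å at the product end of the path. The carbon-carbon bond that breaks starts as C9-C8 measuring 1.51 Å at the reactant end of the path, and the saddle point has C9-C8 measuring 2.25 Å at the transition state.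

Now the energy. The level is ωB97M-V/def2-TZVP//B3LYP-D3(BJ)/def2-SVP in the gas phase and the energies are given in electronic energy, unless something else is named; a barrier is counted from the complex of the two partners. The calculation gives a 22.2 kcal/mol reaction energy in electronic energy between the minima at the two ends of the path at ωB97M-V/def2-TZVP//B3LYP-D3(BJ)/def2-SVP in the gas phase. A first figure for the climb is a barrier of 64.5 kcal/mol in electronic energy above the separated molecules at B3LYP-D3(BJ)/def2-SVP in the gas phase. Next comes a barrier of 80.1 kcal/mol in electronic energy above the complex of the two partners at ωB97M-V/def2-TZVP//B3LYP-D3(BJ)/def2-SVP in the gas phase. The blind forecast of 40.0 kcal/mol for the barrier in electronic energy above the complex of the two partners at ωB97M-V/def2-TZVP//B3LYP-D3(BJ)/def2-SVP in the gas phase came out 40.1 kcal/mol too low.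

Where does that energy go? The electronic distortion energy of partner A at B3LYP-D3(BJ)/def2-SVP in the gas phase, 80.1 kcal/mol, is larger than that of partner B, 23.4 kcal/mol. The two distorted partners then meet with an electronic interaction energy of -39.1 kcal/mol between the two distorted partners at the transition state at B3LYP-D3(BJ)/def2-SVP in the gas phase.

What do the frontier orbitals offer? Across the two partners the calculation has a gap of 7.2 eV from the HOMO of partner A to the LUMO of partner B at B3LYP-D3(BJ)/def2-SVP and a gap of 7.0 eV from the HOMO of partner B to the LUMO of partner A at B3LYP-D3(BJ)/def2-SVP.

Which way does charge move? Charges are IAO charges and bond orders are Wiberg bond orders in the IAO basis, at B3LYP-D3(BJ)/def2-SVP. Partner A has given up 0.20 e of charge at the transition state, and partner B has taken up 0.20 e of charge at the transition state. Atom by atom, the reactant end has N3 with a charge of -0.56 e at the reactant end of the path, and the saddle point has N3 with a charge of -0.41 e at the transition state. For the oxygen the same two points carry O4 with a charge of -0.50 e at the reactant end of the path and O4 with a charge of -0.57 e at the transition state.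

How far have the bonds come at the saddle point? For the two bonds that stay between their atoms, the calculation shows a bond order of 1.51 for C9-N3 and a bond order of 1.30 for C5-O4. Among the other four, the bond order of H3-O4 at the transition state, 0.28, is smaller than that of C8-C5, 0.52, and the bond order of N3-H3 at the transition state, 0.61, is larger than that of C9-C8, 0.31. C8-C5 has covered 53% of the way to its product bond order at the transition state, and C9-C8 has covered 69% of the way to its product bond order. H3-O4 has covered 34% of the way to its product bond order, and N3-H3 has covered 36% of the way to its product bond order. The four forming and breaking bonds have made 48% of their change in bond order on average, with a synchronicity of 0.82 at the transition state. The blind forecast that the transition state would be late does not hold: this is a central transition state.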